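In `CC[N+:2](=[CH2:9])[O-:7].C[N:3]=[CH2:5]>>CC[N:2]1[CH2:9][CH2:5][N:3](C)[O:7]1`, two bonds have to be made: C9-C5 and O7-N3. No bond is drawn as breaking outright, but C9-N2 drops to a single bond, and C5-N3 drops to a single bond. The step drawn here, read from left to right, is a 1,3-dipolar cycloaddition of a nitrone to an imine. This way round is computed here as a rival to the other one; whether partners of these two kinds take it in an experiment is not said here. Of the two molecules, partner A is `[CH2:9]=[N+:2]([O-:7])CC`, which bears N2, O7 and C9, and partner B is `[CH2:5]=[N:3]C`, which bears N3 and C5.

What sits on the reacting atoms? N2 carries an ethyl group and N3 a methyl group, while C9 and C5 are both methylene ends. The product ring holds five atoms, N2, C9, C5, N3 and O7, and the formal charges on N2 and O7 are gone. Three things remain open. How long are the new bonds at the saddle point? Does either of them stand further along there? Does the path pass through an intermediate?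

Take the lengths. The optimised structure, which has a single imaginary frequency of 467i cm-1, shows 1.90 Å for C9-C5 and 2.23 Å for O7-N3 at the transition state. The new ring carries C9-C5 at 1.55 Å at the product end of the path and O7-N3 at 1.48 Å.

Bond orders come next, and the bond orders are of Wiberg's kind, in the IAO basis and the charges are IAO charges, at B3LYP-D3(BJ)/def2-SVP. Which of the two new bonds has come further? At the transition state, C9-C5 is further along than O7-N3. Measured by bond order, C9-C5 has made 57% of its change in bond order at the transition state, while O7-N3 has made 35% of its change in bond order. What remains of the two drawn double bonds? The saddle point has a C9-N2 bond order of 1.25 and a C5-N3 bond order of 1.47.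

Where does this point lie between the two ends of the path? The two forming bonds have made 46% of their change in bond order on average, and the saddle point is central. Is there an intermediate along the way? Along the path the bonds change in one stage.

Now the energies: what follows is electronic energy at ωB97M-V/def2-TZVP on geometries from B3LYP-D3(BJ)/def2-SVP in the gas phase wherever nothing else is named, with each barrier counted from the separated molecules. The transition state computed for this step is the endo one; the exo one lies lower in energy. Which pairing of frontier orbitals across the two partners lies closer? The gap from the HOMO of partner A to the LUMO of partner B at B3LYP-D3(BJ)/def2-SVP, 5.8 eV, is smaller than the gap from the HOMO of partner B to the LUMO of partner A at B3LYP-D3(BJ)/def2-SVP, 6.3 eV. How high is the climb? The calculation gives a barrier of 25.1 kcal/mol in electronic energy above the separated molecules at ωB97M-V/def2-TZVP//B3LYP-D3(BJ)/def2-SVP in the gas phase. And where does the step end? It closes with a reaction energy in electronic energy between the separate, relaxed molecules of the two sides at ωB97M-V/def2-TZVP//B3LYP-D3(BJ)/def2-SVP in the gas phase that comes to -3.0 kcal/mol.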